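The forecaster had the structures, the bonds that change, the level, the medium and the question, and it had no number of the calculation. The reaction as drawn is `COC(=O)[N-:1]/[N+:7](C)=[N:3]/C.FC(F)(F)[C:4]#[CH:2]>>COC(=O)[N:1]1[N:7](C)[N:3](C)[CH:2]=[C:4]1C(F)(F)F`. The step drawn here, read from left to right, is a 1,3-dipolar cycloaddition of an azimine to an alkyne. Partner A is `C/[N:3]=[N+:7](\C)[N-:1]C(=O)OC`, which bears N1, N3 and N7, and partner B is `[CH:2]#[C:4]C(F)(F)F`, which bears C2 and C4.

In partner A, N1 carries the ester group and a formal negative charge, N7 carries a methyl group and a formal positive charge, and N3 carries the second methyl group. In partner B, C4 bears the trifluoromethyl group and C2 bears the hydrogen. N3-C2 and N1-C4 are the two new bonds. The drawn product is a ring of five atoms, with N1, N7 and N3 in a row and a double bond between C2 and C4.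

The forecaster assumed an electron-rich dipole and an alkyne made electron-poor by the trifluoromethyl group. It reasoned that donation from the dipole into the alkyne would control the step. C2, remote from the trifluoromethyl group, was expected to be the more electrophilic and more open carbon. The forecaster argued that the ester group would drain charge from N1 and make it a weaker donor than its formal charge suggested. N3, with a methyl group alone, was expected to be a respectable donor. The forecaster thought that the neighbouring trifluoromethyl group would also hold back N1-C4. It concluded that N3-C2 would be the shorter forming bond at the transition state and that N1-C4 would be the longer one. The forecaster reasoned that the polarized dipole and the activated alkyne would keep the barrier below what unactivated alkynes demand. It argued that the lost conjugation in the dipole and the cost of arranging the pair would keep the barrier above a trivial value. The forecaster judged that the transition state would be central because the azimine would have to distort appreciably to reach the ring geometry.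

The calculation locates a transition state with a single imaginary frequency of 316i cm-1, and along the path the bonds change in one stage. Its geometry comes under scrutiny with the two new bonds. The optimised structure has an N3-C2 distance of 2.07 Å at the transition state. The forecast of 2.10 Å for N3-C2 came out 0.03 Å too long, which counts as a hit. The second new bond appears with an N1-C4 distance of 2.23 Å. The forecast of 2.35 Å for N1-C4 came out 0.12 Å too long, which counts as a hit. For comparison, the finished ring has an N3-C2 distance of 1.40 Å at the product end of the path and an N1-C4 distance of 1.43 Å.

The electronic structure offers a second measure of the same point on the path, and by bond order is meant the Wiberg bond order in the IAO basis, by charge the IAO charge, at B3LYP-D3(BJ)/def2-SVP. The two new bonds show N3-C2 with a bond order of 0.37 at the transition state and N1-C4 with a bond order of 0.27. Between the carbons stands C2-C4 with a bond order of 2.47, and the nitrogen chain carries N3-N7 with a bond order of 1.36 and N7-N1 with a bond order of 1.27. N3-C2 stands at 33% of its change in bond order, and N1-C4 stands at 26% of its change in bond order. The two forming bonds have made 29% of their change in bond order on average. The blind forecast that the transition state would be central does not hold: the saddle point is early.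

Energies come next. The level is ωB97M-V/def2-TZVP//B3LYP-D3(BJ)/def2-SVP in the gas phase and the energies are given in electronic energy, unless something else is named; a barrier is counted from the complex of the two partners. Partner A requires 7.0 kcal/mol of electronic energy to distort partner A into its transition-state shape at B3LYP-D3(BJ)/def2-SVP in the gas phase. Partner B requires 11.6 kcal/mol of electronic energy to distort partner B into its transition-state shape at B3LYP-D3(BJ)/def2-SVP in the gas phase. Set against these stands an electronic interaction energy of -14.7 kcal/mol between the two distorted partners at the transition state at B3LYP-D3(BJ)/def2-SVP in the gas phase. Over the whole path the calculation gives a reaction energy of -62.1 kcal/mol in electronic energy between the minima at the two ends of the path at ωB97M-V/def2-TZVP//B3LYP-D3(BJ)/def2-SVP in the gas phase. On the height of the climb, the barrier in electronic energy above the complex of the two partners in the gas phase, always with the saddle point and the minima on both sides as optimised at B3LYP-D3(BJ)/def2-SVP, comes to 11.8 kcal/mol at B3LYP-D3(BJ)/def2-SVP, 12.7 kcal/mol at M06-2X/6-31G(d), 13.5 kcal/mol at ωB97X-D/def2-SVP, 16.4 kcal/mol at ωB97X-D/def2-TZVP and 15.1 kcal/mol at ωB97M-V/def2-TZVP. The blind forecast of 12.0 kcal/mol for the barrier in electronic energy above the complex of the two partners at ωB97M-V/def2-TZVP//B3LYP-D3(BJ)/def2-SVP in the gas phase came out 3.1 kcal/mol too low.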